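`CO[C:7]1=[C:2]([Si](C)(C)C)[CH2:9][C:4](=O)[O:6][CH2:8]1>>CO[C:7]([C:2]([Si](C)(C)C)=[CH2:9])=[CH2:8].O=[C:4]=[O:6]`

`CO[C:7]1=[C:2](O[Si](C)(C)C)[CH2:9][C:4](=O)[O:6][CH2:8]1>>CO[C:7]([C:2](O[Si](C)(C)C)=[CH2:9])=[CH2:8].O=[C:4]=[O:6]`

The two reactions drawn here belong to one class: read from left to right, each is a retro-hetero-Diels-Alder loss of carbon dioxide from a 3,6-dihydro-2-pyranone to a diene.

The single change sits on C2: the trimethylsilyl member has silicon, with its three methyl groups, bonded straight to C2, and the trimethylsiloxy member has an oxygen on C2 that carries that silicon. Everything else in the two drawings is the same. Each reactant is a six-membered ring with one oxygen in it, a cyclic ester. Going round the ring, C7 carries a methoxy group and is double-bonded to C2; C2 is joined to the methylene carbon C9, C9 to the carbonyl carbon C4, C4 to the ring oxygen O6, O6 to the methylene carbon C8, and C8 back to C7. In both reactions two ring bonds break, C9-C4 and C8-O6, and no new link between atoms forms. C9-C2 rises to a double bond, C7-C8 rises to a double bond, O6-C4 rises to a double bond, and C2-C7 drops to a single bond. C2 keeps its three neighbours and stands next to C9, one end of a breaking bond. The products are carbon dioxide, built from C4, O6 and the carbonyl oxygen, and a diene whose methylene ends are C8 and C9, with the methoxy group on C7 and the varied group on C2.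

All barriers here come from one level, B3LYP-D3(BJ)/def2-SVP, in the gas phase; no lower barrier is named where the two lie within 1.0 kcal/mol; both kinds of energy rest on the geometries computed at B3LYP-D3(BJ)/def2-SVP, and the harmonic frequencies are computed there too; either member's barrier starts from the reactant at its lowest located minimum; for the free energies every molecule counts as an ideal gas at 1 atm and 298.15 K. In electronic energy the barrier is 38.3 kcal/mol for the trimethylsilyl member and 30.8 kcal/mol for the trimethylsiloxy member; the trimethylsiloxy member's is the lower by 7.5 kcal/mol. The trimethylsilyl member's barrier stands at 37.1 kcal/mol and the trimethylsiloxy member's at 29.8 kcal/mol in free energy; the trimethylsiloxy member's is the lower by 7.3 kcal/mol. With the change of the kind of energy the trimethylsilyl member's barrier moves by -1.2 kcal/mol and the trimethylsiloxy member's by -1.0 kcal/mol; the gap between the two, counted as the trimethylsiloxy member's barrier less the trimethylsilyl member's, changes from -7.5 kcal/mol to -7.3 kcal/mol, by 0.2 kcal/mol. Among 387 counted pairs that 306 reactions of the class form, the median size of a barrier's move is 2.1 kcal/mol, that of a gap's move 0.5 kcal/mol; 1.1 kcal/mol or less is the move of eight gaps in ten; where the gap is called in electronic energy, in 267 pairs, the order holds in free energy in 242, turns in 1 and is too close to call in 24; this pair is one of those counted. Where a further pair of the class comes in, the gap in electronic energy stands for the gap in free energy, give or take 1.1 kcal/mol in eight cases of ten; a single barrier is another matter: its median move, 2.1 kcal/mol, is at least twice the gap's, 0.5 kcal/mol; none of these numbers says how accurate the harmonic treatment is. Worked on this pair: a move of 0.2 kcal/mol, within the allowance of 1.1 kcal/mol; the pair's order holds: the trimethylsiloxy member has the lower barrier in electronic energy and in free energy.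

How often such an estimate holds was counted on some computed cases of the class; for further cases it may hold less often.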